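The reactant `C[CH:9]([O:3][NH:8]O)[CH:4](C)C` has three substituents on C9 besides its hydrogen: a methyl group, the oxygen O3 and the carbon C4. C4 carries two methyl groups, and O3 is bonded to N8, which bears a hydroxyl group and the hydrogen H8. The reaction as drawn is `C[CH:9]([O:3][NH:8]O)[CH:4](C)C>>C[CH-:9]/[O+:3]=[N:8]\O.C[CH2:4]C`. C4-H8 forms, while C9-C4 and N8-H8 break. One product, `C[CH-:9]/[O+:3]=[N:8]\O`, is drawn with a formal minus charge on C9 and a formal plus charge on O3. The other, `C[CH2:4]C`, holds C4 with its two methyl groups and the former H8.

The forecaster pictured H8 moving through a cyclic array of N8, O3, C9, C4 and H8. It judged this arrangement awkward. The forecaster reasoned that the electron pair of C9-C4 would stay on C9, and that H8 would leave N8 with its bonding pair. It concluded that nothing in the structures would make the barrier small. The forecaster expected a late transition state because the charged product should lie so high. The forecaster inferred that only a cationic C4 could accept a hydride, so C9-C4 should be the bond to go early. The forecaster thought that N8-H8 would stretch before C4-H8 gained real strength. Heavy-atom cleavage leading and hydrogen transfer completing afterwards would, to the forecaster, give a path in two stages through a single saddle.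

Following the path calls for two conventions. The level is B3LYP-D3(BJ)/def2-SVP in the gas phase and the energies are given in electronic energy, unless something else is named; a barrier is counted from the minimum at the reactant end of the path. The bond orders are of Wiberg's kind, in the IAO basis.

Take the atoms C4, C9 and H8: at 24% of the stretch of the path in which the bonds change the electronic energy at B3LYP-D3(BJ)/def2-SVP in the gas phase is 46.8 kcal/mol above the minimum at the reactant end of the path, with C4-H8 at 1.86 Å (bond order 0.06), C9-C4 at 2.13 Å (0.78), N8-H8 at 1.02 Å (0.84).

Where does the transition state lie? The transition state comes at 58% of the stretch of the path in which the bonds change. The blind forecast that the transition state would be late holds: judged by how far the bond changes have come, the transition state is late.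

For the step as a whole the calculation gives a barrier of 75.0 kcal/mol in electronic energy above the minimum at the reactant end of the path at B3LYP-D3(BJ)/def2-SVP in the gas phase. Beside it stands a barrier of 81.8 kcal/mol in electronic energy above the minimum at the reactant end of the path at ωB97M-V/def2-TZVP//B3LYP-D3(BJ)/def2-SVP in the gas phase. The blind forecast of 62.0 kcal/mol for the barrier in electronic energy above the minimum at the reactant end of the path at B3LYP-D3(BJ)/def2-SVP in the gas phase was 13.0 kcal/mol too low.

Do the bonds change together or one after the other? C9-C4 is half changed at 51% of the stretch of the path in which the bonds change; C4-H8 is half changed at 55% of that stretch; N8-H8 is half changed at 55% of that stretch. At the saddle point, N8-H8 and C4-H8 are about equally far along at the transition state. The blind forecast that N8-H8 would change before C4-H8 along the path stays open: the calculation does not settle it. On the shape of the profile, the forecast that the path would run in two stages does not hold: the path runs in one stage.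

Look again at C4, C9 and H8: at 74% of the stretch of the path in which the bonds change the electronic energy at B3LYP-D3(BJ)/def2-SVP in the gas phase is 70.5 kcal/mol above the minimum at the reactant end of the path, with C4-H8 at 1.13 Å (bond order 0.78), C9-C4 at 2.48 Å (0.12), N8-H8 at 1.66 Å (0.14).

The point at 74% of that stretch is not the path's end: its energy stands 26.9 kcal/mol above the minimum at the product end of the path. The step has a 43.6 kcal/mol reaction energy in electronic energy between the minima at the two ends of the path at B3LYP-D3(BJ)/def2-SVP in the gas phase. B3LYP-D3(BJ)/def2-SVP puts this step's reaction energy too low: on the same geometries ωB97M-V/def2-TZVP gives +54.0 kcal/mol.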